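Take `[H]/N=[CH:9]\[CH:1]=O.[H]/N=[CH:3]\[NH2:5]>>[H]/N=[CH:9]\[CH:3]=N/[H].O=[CH:1][NH2:5]` and ask which bonds have to be made and broken. The bonds that change in this step: a carbon-carbon bond forms, a carbon-nitrogen bond forms, a carbon-carbon bond breaks and a carbon-nitrogen bond breaks; the members of its class, steps that start from two molecules, drawn from a public data set and recomputed here, share this pattern. The sorting looks at the changing bonds and at which of them share an atom, at nothing beyond in the molecules; the members hold up to 10 non-hydrogen atoms. By label: C3-C9 forms, N5-C1 forms, C1-C9 breaks and N5-C3 breaks.

What are you looking at on the left? One molecule, `[H]/N=[CH:9]\[CH:1]=O`, is a chain of two carbons. C9 carries a hydrogen and a double bond to an imine nitrogen, which bears a hydrogen of its own. C1 carries a hydrogen and a double bond to oxygen, and that makes it an aldehyde carbon. The single bond C1-C9 joins the imine carbon to the aldehyde carbon.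

And the partner? In `[H]/N=[CH:3]\[NH2:5]` there is one carbon, C3, with a hydrogen, a double bond to an imine nitrogen and a single bond to N5, the nitrogen of an amino group.

Which atoms take part? C3 and C9 are imine carbons, C1 is the aldehyde carbon and N5 is the amino nitrogen. At the saddle point these reacting atoms form a ring of four atoms: C1, C9, C3 and N5.

What is new on the right? In `[H]/N=[CH:9]\[CH:3]=N/[H]`, a chain of two carbons with an imine at each end, the new bond is C3-C9, and C3 now bears its hydrogen, its imine nitrogen and C9. In `[NH2:5][CH:1]=O` the new bond is N5-C1, and C1 now bears its hydrogen, its oxygen and the amino group.

Both barriers count from the separated molecules, at B3LYP-D3(BJ)/def2-SVP, with geometries and harmonic frequencies of that level, as ideal gases at 298.15 K and 1 atm each; in this class two molecules meet at the saddle point. Three terms lead from the electronic barrier to the free energy of activation: zero-point energy, thermal enthalpy, and minus the temperature times the entropy, each as a change. +12.2 kcal/mol: that is the correction of this step, whose barrier is 67.4 kcal/mol in electronic energy and 79.6 kcal/mol in free energy. The entropy term alone comes to +13.1 kcal/mol: at the saddle point two molecules move as one unit, and free motion has turned into vibration. 34 steps counted for the class: a median correction of +13.6 kcal/mol, four in five between +12.4 kcal/mol and +15.6 kcal/mol; this step's correction lies under that range. For a further step of the class: its electronic barrier plus 13.6 kcal/mol, margin 2.0 kcal/mol: enough in at least four of five counted steps. 67.4 kcal/mol plus 13.6 kcal/mol makes 81.0 kcal/mol; computed: 79.6 kcal/mol; the gap, 1.4 kcal/mol, lies inside the margin; the margin is the longer of that range's two sides from the median, so a step beyond the end nearer the median can still lie inside it.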